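`C/[N:5]=[N+:2](\C)[N-:6]c1c(F)c(F)c(F)c(F)c1F.Cl[C:8]#[CH:7]>>C[N:5]1[N:2](C)[N:6](c2c(F)c(F)c(F)c(F)c2F)[CH:7]=[C:8]1Cl`

`C/[N:5]=[N+:2](\C)[N-:6]c1ccc(F)cc1.Cl[C:8]#[CH:7]>>C[N:5]1[N:2](C)[N:6](c2ccc(F)cc2)[CH:7]=[C:8]1Cl`

The two reactions drawn here belong to one class: read from left to right, each is a 1,3-dipolar cycloaddition of an azimine to an alkyne.

The single change between the two structures is the aryl group on N6. In the pentafluorophenyl member it is a benzene ring whose five remaining carbon positions all carry fluorine; in the 4-fluorophenyl member the ring carries one fluorine, at the position opposite N6, and four hydrogens. This group sits directly on a reacting atom: N6 gains a bond in the reaction. Everything else is shared by both reactions. The azimine in each is an open chain of three nitrogen atoms, N5, N2 and N6, with N2 in the middle. N5 carries a methyl group and is double-bonded to N2; N2 carries another methyl group and a formal positive charge; N6 carries the aryl group and a formal negative charge. The partner is chloroethyne, in which C8 bears the chlorine, C7 bears the hydrogen, and a triple bond joins the two carbons. Two bonds form, N5-C8 and N6-C7, and no bond is drawn as breaking. N5-N2 drops to a single bond, and C8-C7 drops to a double bond. The product of each member is a neutral five-membered ring of N5, N2, N6, C7 and C8 in that sequence, with the two formal charges gone. Its ring atoms carry methyl groups on N5 and N2, the aryl group on N6, hydrogen on C7 and chlorine on C8.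

Which barrier is the lower is said only for gaps over 1.0 kcal/mol; the barriers are given in electronic energy, all of them at B3LYP-D3(BJ)/def2-SVP; no structure is optimised anew in the solvent model: the geometries are the gas-phase ones; either member's barrier starts from the separated molecules. The barriers in the gas phase are 9.4 kcal/mol for the pentafluorophenyl member and 11.8 kcal/mol for the 4-fluorophenyl member: the two lie 2.4 kcal/mol apart, and the pentafluorophenyl member has the lower barrier. The pentafluorophenyl member's barrier stands at 11.4 kcal/mol and the 4-fluorophenyl member's at 13.1 kcal/mol in a conductor-like polarizable continuum model of toluene; between the two lies a gap of 1.7 kcal/mol, the pentafluorophenyl member being the lower. The change from the gas phase to the conductor-like model of toluene moves the pentafluorophenyl member's barrier by +2.0 kcal/mol and the 4-fluorophenyl member's by +1.3 kcal/mol; taken as the 4-fluorophenyl member's barrier less the pentafluorophenyl member's, the gap is +2.4 kcal/mol in the gas phase and +1.7 kcal/mol in the conductor-like model of toluene, a move of 0.7 kcal/mol. For the 532 pairs counted in this class, which 359 reactions make up, a barrier's move has a median size of 2.0 kcal/mol, a gap's move one of 0.6 kcal/mol, and eight of ten gaps move by no more than 1.2 kcal/mol; counted over the 355 pairs whose gap is called in the gas phase: the same order in the conductor-like model of toluene in 325, the other order in 2, too close to call in 28; the count takes in this pair too. Should a further pair of this class come up, carry the gap over from the gas phase to the conductor-like model of toluene unchanged and allow 1.2 kcal/mol, which covers eight cases of ten; a single barrier is another matter: its median move, 2.0 kcal/mol, is at least twice the gap's, 0.6 kcal/mol; how true the continuum model is lies outside these numbers. Here the gap moves by 0.7 kcal/mol, which is within the allowance of 1.2 kcal/mol; the pentafluorophenyl member has the lower barrier in the gas phase and in the conductor-like model of toluene alike: the order holds.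

How often such an estimate holds was counted on some computed cases of the class; for further cases it may hold less often.

With the geometries unchanged, a better level, ωB97M-V/def2-TZVP, gives gas-phase barriers of 16.0 kcal/mol for the pentafluorophenyl member and 15.7 kcal/mol for the 4-fluorophenyl member. By those values the two barriers are too close to rank. In toluene, by the same solvent shifts as above, they become 18.0 kcal/mol for the pentafluorophenyl member and 17.0 kcal/mol for the 4-fluorophenyl member, so there the two barriers are too close to rank.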